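`CCOC[C:9](COCC)=[O+:2][O-:4].[NH3:6]`

C9 carries two ethoxymethyl arms and a double bond to O2. O2 bears the formal positive charge and is joined to O4, the terminal atom with the formal negative charge. The other molecule is N6 bearing three hydrogens, one of them named H6.

The step as drawn runs `CCOC[C:9](COCC)=[O+:2][O-:4].[NH3:6]>>CCOC[C:9](COCC)([O:2][OH:4])[NH2:6]`. Partner A is `CCOC[C:9](COCC)=[O+:2][O-:4]`, which bears O2, O4 and C9, and partner B is `[NH3:6]`, which bears H6 and N6. The step drawn here, read from left to right, is an addition of an N-H bond across a carbonyl oxide.

Comparing the two sides, C9-N6 forms, O4-H6 forms and N6-H6 breaks, while C9-O2 drops to a single bond. The nitrogen ends up on C9 beside both ethoxymethyl arms, and the hydrogen ends up on the terminal oxygen. Do the two new bonds build at one pace? Does H6 stay on N6 while C9 and N6 meet?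

What does the saddle point look like? The optimised structure has 2.14 Å for C9-N6 and 2.14 Å for O4-H6 and 1.03 Å for N6-H6 at the transition state. For what comes next, the charges are IAO charges and the bond orders are of Wiberg's kind, in the IAO basis, at B3LYP-D3(BJ)/def2-SVP.

Which bond has come furthest on that scale? C9-N6 is further along than O4-H6 at the transition state, and at the transition state, C9-N6 is further along than N6-H6. In numbers, C9-N6 stands at 26% of its change in bond order at the transition state, O4-H6 stands at 4% of its change in bond order and N6-H6 stands at 5% of its change in bond order. Along the path O4-H6 lags behind C9-N6, and along the path O4-H6 and N6-H6 change together. Along the path the bonds change in one stage, and the saddle point is early.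

What is H6 doing in the motion across the saddle point? The structure has a single imaginary frequency of 197i cm-1, and of the stretching of the three forming and breaking bonds in the imaginary mode, N6-H6 makes up 0%.

Which partner gives electrons? Partner B has given up 0.19 e of charge at the transition state, and partner A has taken up 0.19 e of charge at the transition state.

What does it cost to bend each partner into shape? Energies enter here, and unless the sentence names something else, read every energy as free energy (harmonic, 1 atm) at ωB97M-V/def2-TZVP on geometries from B3LYP-D3(BJ)/def2-SVP in the gas phase and every barrier as measured from the complex of the two partners. The electronic distortion energy of partner B at B3LYP-D3(BJ)/def2-SVP in the gas phase, 1.3 kcal/mol, is smaller than that of partner A, 10.3 kcal/mol. Against this stands an electronic interaction energy of -19.5 kcal/mol between the two distorted partners at the transition state at B3LYP-D3(BJ)/def2-SVP in the gas phase.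

How high is the climb? The calculation gives a barrier of 7.4 kcal/mol at ωB97M-V/def2-TZVP//B3LYP-D3(BJ)/def2-SVP in the gas phase, in free energy (harmonic, 1 atm), above the complex of the two partners.

And where does the step end? Its balance comes to a reaction energy of -32.7 kcal/mol at ωB97M-V/def2-TZVP//B3LYP-D3(BJ)/def2-SVP in the gas phase, in free energy (harmonic, 1 atm), between the minima at the two ends of the path.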